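How do I read this reaction, `Cl[C:8]#[N+:5][O-:7].O=C1C=CC(=O)N1C[CH:4]=[CH2:9]>>O=C1C=CC(=O)N1C[C@@H:4]1[C:8](Cl)=[N:5][O:7][CH2:9]1`, and how high is its barrier?

Start with the bonds that have to be made and broken. Two bonds form, C8-C4 and O7-C9. Nothing breaks outright: C8-N5 drops to a double bond and C4-C9 drops to a single bond, so each of those atom pairs stays joined.

Now find those labels in the reactants, one partner at a time. The small partner is a nitrile oxide. C8 carries the chlorine and is triply bonded to N5, and N5 has a single bond to O7. As drawn, N5 bears a formal plus charge and O7 a formal minus charge. C8 and O7 stand at the two ends of this three-atom stretch, and they are the atoms that take on new partners.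

The other partner has two carbon-carbon double bonds, and just one of them carries labels. The unlabelled one lies inside a five-membered imide ring, which also holds two carbonyl groups and a nitrogen. That nitrogen holds a methylene group, the methylene is attached to C4, and C4 is double-bonded to the terminal carbon C9. The imide ring stays as drawn on both sides of the arrow.

Next, see which end goes to which. C8 joins C4, the alkene carbon that bears the methylene, and O7 joins C9, the terminal carbon. At the saddle point the reacting atoms C4, C8, N5, O7 and C9 form a ring of five atoms.

Then read the product atom by atom. C8 keeps its chlorine, stands double-bonded to N5 and is single-bonded to C4. N5 stays single-bonded to O7, O7 is single-bonded to C9, and C9 is single-bonded to C4. The formal charges on N5 and O7 are gone. C4 now bears a hydrogen, the methylene, C8 and C9, four different groups, so it is a stereocentre, drawn as one enantiomer.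

Energies are electronic, at B3LYP-D3(BJ)/def2-SVP; the barrier is counted from the complex of the two partners; each number in a solvent rests on single points at the gas-phase geometries and is set against the gas phase; 0.5 kcal/mol or less counts as about the same. The calculation gives this step a barrier of 11.6 kcal/mol in the gas phase. None of the four media moves the barrier by more than 0.5 kcal/mol: acetonitrile down 0.1 in the conductor-like model and down 0.4 in SMD, toluene 0.0 and 0.0: all four count as about the same as in the gas phase. By charge is meant the IAO charge. The labelled atoms are C8, N5 and O7 of the nitrile oxide and C4 and C9 of the alkene end, and at them C8-C4 and O7-C9 form, C8-N5 drops to a double bond and C4-C9 drops to a single bond. At the transition state the labelled atoms bear 0.22 e less charge, signs aside, than at the reactant end of the path. Take the 7,221 steps computed alike whose labelled atoms bear over 0.10 e less charge, signs aside, at the transition state: in every 100 of them acetonitrile in the conductor-like model lowers the barrier in 31, leaves it about the same in 37 and raises it in 32; this step is among the 37 with about the same barrier; in SMD acetonitrile leaves this step's barrier about the same.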